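`O=[C:5]1[C@H:11]2[CH:7]=[CH:10][C@@:6](C(F)(F)F)([O:3]1)[C:2](C(F)(F)F)=[CH:9]2>>O=[C:5]=[O:3].FC(F)(F)[c:6]1[cH:10][cH:7][cH:11][cH:9][c:2]1C(F)(F)F`

`C[C@@:6]12[CH:10]=[CH:7][C@@H:11]([C:5](=O)[O:3]1)[CH:9]=[C:2]2C(F)(F)F>>C[c:6]1[cH:10][cH:7][cH:11][cH:9][c:2]1C(F)(F)F.O=[C:5]=[O:3]`

As drawn, from left to right, either reaction is a retro-Diels-Alder loss of carbon dioxide from the bicyclic adduct of a 2-pyrone and an alkyne.

Common to the trifluoromethyl member and the methyl member is the skeleton of the reactant: a bicyclic lactone whose bridgehead carbons, C6 and C11, are joined by three bridges of two atoms each. One bridge is the lactone unit, with O3 on C6 and the carbonyl carbon C5 on C11. The second is the double bond between C7 and C10, with C10 on C6 and C7 on C11. The third is the double bond between C2 and C9, with C2 on C6 and C9 on C11, and C2 carries a trifluoromethyl group in both members. The same two bonds break in both reactions, C11-C5 and C6-O3, and no bond forms between atoms that were apart in the reactant. O3-C5 rises to a double bond in the departing carbon dioxide. The carbons C2, C6, C10, C7, C11 and C9 remain linked in one ring, drawn as a benzene ring in the product.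

The one group that is changed stands on C6: a trifluoromethyl group in the trifluoromethyl member, a methyl group in the methyl member. It sits directly on a reacting atom, at the carbon end of the breaking C6-O3 bond, and C6 is bonded to C2. Carbon dioxide is one product of each reaction. The other is a benzene with substituents on the neighbouring carbons C2 and C6: two trifluoromethyl groups in the trifluoromethyl member, a trifluoromethyl group on C2 and a methyl group on C6 in the methyl member.

The kind of energy and the medium stay the same throughout: electronic energy, in the gas phase; both members' barriers are counted from the reactant at its lowest located minimum; one set of geometries, from B3LYP-D3(BJ)/def2-SVP, serves both levels; no lower barrier is named where the two lie within 1.0 kcal/mol.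

At B3LYP-D3(BJ)/def2-SVP the calculation gives 15.8 kcal/mol for the trifluoromethyl member and 12.5 kcal/mol for the methyl member; the gap is 3.3 kcal/mol, and the lower barrier is the methyl member's.

For the trifluoromethyl member the barrier at ωB97M-V/def2-TZVP is 20.9 kcal/mol, for the methyl member it is 17.3 kcal/mol; between the two lies a gap of 3.6 kcal/mol, the methyl member being the lower.

From B3LYP-D3(BJ)/def2-SVP to ωB97M-V/def2-TZVP the trifluoromethyl member's barrier moves by +5.1 kcal/mol and the methyl member's by +4.8 kcal/mol; taken as the methyl member's barrier less the trifluoromethyl member's, the gap is -3.3 kcal/mol at B3LYP-D3(BJ)/def2-SVP and -3.6 kcal/mol at ωB97M-V/def2-TZVP, a move of 0.3 kcal/mol.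

For the 329 pairs counted in this class, which 247 reactions make up, a barrier's move has a median size of 4.9 kcal/mol, a gap's move one of 0.2 kcal/mol, and eight of ten gaps move by no more than 0.4 kcal/mol; where the gap is called at B3LYP-D3(BJ)/def2-SVP, in 129 pairs, the order holds at ωB97M-V/def2-TZVP in 118, turns in none and is too close to call in 11; this pair is one of those counted.

Where a further pair of the class comes in, the gap at ωB97M-V/def2-TZVP is usually found within 0.4 kcal/mol of the gap at B3LYP-D3(BJ)/def2-SVP; the barriers themselves move at least twice as far: 4.9 kcal/mol in the median against 0.2 kcal/mol; how true either level is lies outside these numbers.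

With 0.3 kcal/mol, the move of this pair's gap lies within the allowance of 0.4 kcal/mol; the methyl member has the lower barrier at B3LYP-D3(BJ)/def2-SVP and at ωB97M-V/def2-TZVP alike: the order holds.

How often such an estimate holds was counted on some computed cases of the class; for further cases it may hold less often.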